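Let us begin at the board with the groups on the reacting atoms, and draw one member in full: `C/[CH:8]=[CH:3]/[CH:4]=[CH2:6].C1COC([CH:9]=[O:1])O1>>C[C@H:8]1[CH:3]=[CH:4][CH2:6][O:1][C@H:9]1C1OCCO1`. The diene `[CH2:6]=[CH:4]/[CH:3]=[CH:8]/C` is the same in all four members. C8 carries a methyl group, C6 is a bare methylene end, and C3 and C4 between them each carry one hydrogen. Its partner is always an aldehyde, with O1 double-bonded to C9, and C9 carries one hydrogen and the group that we vary.

Two bonds form, C8-C9 and C6-O1, and a ring of six atoms closes through C8, C3, C4, C6, O1 and C9. On the drawing, C9-O1 drops to a single bond, C8-C3 and C4-C6 drop to single bonds, and C3-C4 rises to a double bond. The product of the member on the board is `C[C@H:8]1[CH:3]=[CH:4][CH2:6][O:1][C@H:9]1C1OCCO1`, with the methyl group and the varied group on the neighbouring ring atoms C8 and C9.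

Now we write the four aldehydes in a column and look only at the atom attached to C9. In `[O:1]=[CH:9]C1OCCO1` that atom is a saturated ring carbon, flanked by the two oxygens of a five-membered ring. In `COC([CH:9]=[O:1])OC` it is again a saturated carbon with two oxygens, but here each oxygen ends in its own methyl group and no ring ties them back. In `[O:1]=[CH:9]C(F)F` the saturated carbon carries two fluorines and a hydrogen. In `[O:1]=[CH:9]c1ncco1` it is a ring carbon of a flat five-membered ring, lying between a ring nitrogen and a ring oxygen. We therefore have three groups joined through a saturated carbon, two of them with a pair of oxygens, and one group joined through a ring carbon with a double bond to nitrogen. In every case the change sits directly on C9, one of the reacting atoms.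

Let us hear a forecaster who saw these structures and no numbers. The forecaster reasoned that the barrier would depend mainly on how strongly the group on C9 would pull electron density out of the carbonyl. The forecaster reasoned that the two fluorines of the compact difluoromethyl group should make its aldehyde the most electrophilic of the four and the lowest in barrier. The oxazol-2-yl ring was thought to withdraw by induction and by conjugation, and the conjugation given up at C9 should keep its barrier a little above the difluoromethyl one. The forecaster judged that the two groups with a pair of oxygens would be weaker withdrawers acting by induction alone. The forecaster argued that the cyclic 1,3-dioxolan-2-yl group would offer a smaller profile to the incoming diene, and that the freely rotating methoxy arms of dimethoxymethyl would hinder the approach and dilute the pull. The expected rising order of barriers would run from difluoromethyl to oxazol-2-yl to 1,3-dioxolan-2-yl to dimethoxymethyl.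

Before any energy goes on the board, unless the sentence names something else, read every energy as electronic energy at ωB97M-V/def2-TZVP on geometries from B3LYP-D3(BJ)/def2-SVP in the gas phase and every barrier as measured from the separated molecules. Turning to the barriers themselves, the blind forecast that the barriers would rise in the order the difluoromethyl member, the oxazol-2-yl member, the 1,3-dioxolan-2-yl member and the dimethoxymethyl member does not hold: in rising order of the barrier in electronic energy above the separated molecules at ωB97M-V/def2-TZVP//B3LYP-D3(BJ)/def2-SVP in the gas phase: the 1,3-dioxolan-2-yl member, 20.4 kcal/mol, and the difluoromethyl member, 20.6 kcal/mol, about the same; the oxazol-2-yl member, 22.4 kcal/mol, and the dimethoxymethyl member, 23.2 kcal/mol, about the same. Between those barriers lies a range of 2.8 kcal/mol between the lowest and the highest value of the barrier in electronic energy above the separated molecules at ωB97M-V/def2-TZVP//B3LYP-D3(BJ)/def2-SVP in the gas phase in the series. Beside it we write a range of 3.8 kcal/mol between the lowest and the highest value of the barrier in electronic energy above the separated molecules at B3LYP-D3(BJ)/def2-SVP in the gas phase in the series.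

Now we take one quantity at a time and set it next to those barriers. For the two sides of each equation, in rising order of the reaction energy in electronic energy between the separate, relaxed molecules of the two sides at ωB97M-V/def2-TZVP//B3LYP-D3(BJ)/def2-SVP in the gas phase: the difluoromethyl member, -32.2 kcal/mol; the 1,3-dioxolan-2-yl member, -29.4 kcal/mol, and the dimethoxymethyl member, -29.2 kcal/mol, about the same; the oxazol-2-yl member, -25.2 kcal/mol. Does the reaction energy go along with the barrier here?

Among the four members, in every pair that differs in both, the lower barrier in electronic energy above the separated molecules at ωB97M-V/def2-TZVP//B3LYP-D3(BJ)/def2-SVP in the gas phase goes with the lower reaction energy between the separate, relaxed molecules of the two sides; in one further pair the barrier differs though the reaction energy does not.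

Now to the saddle points, where the optimised structures show a C8-C9 distance of 2.03 Å at the transition state of the 1,3-dioxolan-2-yl member and a C8-C9 distance of 2.05 Å at the transition state of the difluoromethyl member. The other pair has a C8-C9 distance of 2.07 Å at the transition state of the dimethoxymethyl member and a C8-C9 distance of 2.11 Å at the transition state of the oxazol-2-yl member. Does the C8-C9 distance go along with the barrier here?

Among the four members, in every pair that differs in both, the lower barrier in electronic energy above the separated molecules at ωB97M-V/def2-TZVP//B3LYP-D3(BJ)/def2-SVP in the gas phase goes with the shorter C8-C9 distance at the transition state; in one further pair the barrier differs though that distance does not.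

Before we speak of bond orders and charges, by bond order is meant the Wiberg bond order in the IAO basis, by charge the IAO charge, at B3LYP-D3(BJ)/def2-SVP. The transition state is central in all four members. For two of the members, on average the two forming bonds stand at 40% of their change in bond order at the transition state of the difluoromethyl member, and on average the two forming bonds stand at 42% of their change in bond order at the transition state of the dimethoxymethyl member. For the remaining two, on average the two forming bonds stand at 42% of their change in bond order at the transition state of the 1,3-dioxolan-2-yl member, and on average the two forming bonds stand at 43% of their change in bond order at the transition state of the oxazol-2-yl member. How evenly do the two new bonds come along? In rising order of the synchronicity at the transition state: the difluoromethyl member, 0.85, and the 1,3-dioxolan-2-yl member, 0.86, and the dimethoxymethyl member, 0.90, about the same; the oxazol-2-yl member, 1.00.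

One atom is left on our list, O1, the carbonyl oxygen of each aldehyde. We read off a charge of -0.46 e on O1 at the transition state of the 1,3-dioxolan-2-yl member and a charge of -0.45 e on O1 at the transition state of the difluoromethyl member. Beside these stand a charge of -0.43 e on O1 at the transition state of the dimethoxymethyl member and a charge of -0.42 e on O1 at the transition state of the oxazol-2-yl member. Does the charge on O1 go along with the barrier here?

Among the four members, in every pair that differs in both, the lower barrier in electronic energy above the separated molecules at ωB97M-V/def2-TZVP//B3LYP-D3(BJ)/def2-SVP in the gas phase goes with the more negative charge on O1 at the transition state; in one further pair the barrier differs though that charge does not.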